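The forecaster's first thought on seeing `[cH:5]1[cH:2][n:7][n:4][cH:6][n:9]1.CC[C:10](C)=[CH2:11]>>CC[C@@:10]1(C)[C@H:2]2[CH:5]=[N:9][C@H:6]([N:4]=[N:7]2)[CH2:11]1` was that the three ring nitrogens would pull electron density out of the ring carbons. As drawn, from left to right, this step is a Diels-Alder reaction of an azine with an alkene. Partner A is `[cH:5]1[cH:2][n:7][n:4][cH:6][n:9]1`, which bears C2, N4, C5, C6, N7 and N9, and partner B is `[CH2:11]=[C:10](C)CC`, which bears C10 and C11.

Partner A is a six-membered ring of three carbons and three nitrogens. N4 and N7 are neighbours, while N9 stands between C5 and C6. C6 therefore lies between two nitrogens, and C2 lies between N7 and C5. Partner B has one double bond, between C10 and C11. C10 bears a methyl and an ethyl group, and C11 is the methylene end. Two bonds form in this step, C2-C10 and C6-C11. In the drawn product C2 and C6 are bridgeheads joined by three bridges of two atoms each: N7 and N4, C5 and N9, C10 and C11.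

The forecaster thought of partner A as an electron-poor diene and of partner B as a modest electron-rich partner. It reasoned that the filled orbital of the alkene would donate into the empty orbital of the ring. The forecaster argued that the methyl and ethyl groups would stabilise positive character at C10 and that C11 would lead the attack. Because C6 sits between two nitrogens, the forecaster mistook it for the most electrophilic ring carbon, which in this triazine is C5. The forecaster inferred that the natural pairing would bring C11 to C6 first, with C2-C10 lagging. It reasoned that the two alkyl groups on C10 would stretch C2-C10 further. The forecaster pictured C6-C11 as fairly advanced and C2-C10 as long at the transition state. It reasoned that the alkene was only weakly activated and that the reaction would not be fast. The forecaster judged that the transition state would be central when averaged over both bonds.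

How long are the new contacts in the calculation? The optimised saddle point has a C6-C11 distance of 2.05 Å at the transition state. The forecast of 2.05 Å for C6-C11 came out exactly right, which counts as a hit. Its counterpart across the ring appears as a C2-C10 distance of 2.25 Å. The forecast of 2.62 Å for C2-C10 came out 0.37 Å too long. The other end of the path has a C6-C11 distance of 1.55 Å at the product end of the path and a C2-C10 distance of 1.58 Å. Along the path the bonds change in one stage.

The bonding can be followed atom by atom. Charges are IAO charges and bond orders are Wiberg bond orders in the IAO basis, at B3LYP-D3(BJ)/def2-SVP. The two forming bonds appear as C6-C11 with a bond order of 0.45 at the transition state and C2-C10 with a bond order of 0.33. On the side of the ring that holds N4 and N7, the bonds stand as N7-N4 with a bond order of 1.63, C2-N7 with a bond order of 1.26 and N4-C6 with a bond order of 1.19. On the side that holds C5 and N9, the counterparts are C5-N9 with a bond order of 1.62, C5-C2 with a bond order of 1.23 and C6-N9 with a bond order of 1.23. The double bond of partner B appears as C10-C11 with a bond order of 1.43.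

How far have the new bonds come? C6-C11 has covered 47% of the way to its product bond order, and C2-C10 has covered 36% of the way to its product bond order. The same point carries a synchronicity of 0.88 at the transition state. The two forming bonds have made 42% of their change in bond order on average at the transition state. The blind forecast that the transition state would be central holds: the transition state is central.

Energy is the remaining question. Energies are given in enthalpy at ωB97M-V/def2-TZVP//B3LYP-D3(BJ)/def2-SVP in the gas phase, unless something else is named, and a barrier is counted from the complex of the two partners. The step as a whole comes with a reaction energy in enthalpy between the minima at the two ends of the path at ωB97M-V/def2-TZVP//B3LYP-D3(BJ)/def2-SVP in the gas phase that comes to -11.8 kcal/mol. Reaching the saddle point requires both molecules to change shape. The electronic distortion energy of partner A at B3LYP-D3(BJ)/def2-SVP in the gas phase, 24.3 kcal/mol, is larger than that of partner B, 13.8 kcal/mol. The contact between the reshaped molecules enters the balance as well. The 24.3 kcal/mol of electronic energy to distort partner A, the 13.8 kcal/mol of electronic energy to distort partner B and the electronic interaction energy of -21.5 kcal/mol between them add up to the barrier of 16.6 kcal/mol in electronic energy above the separated molecules at B3LYP-D3(BJ)/def2-SVP in the gas phase. The climb from the complex comes out as a barrier of 23.9 kcal/mol in enthalpy above the complex of the two partners at ωB97M-V/def2-TZVP//B3LYP-D3(BJ)/def2-SVP in the gas phase. The blind forecast of 26.0 kcal/mol for the barrier in enthalpy above the complex of the two partners at ωB97M-V/def2-TZVP//B3LYP-D3(BJ)/def2-SVP in the gas phase came out 2.1 kcal/mol too high.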